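The forecaster thought of the azomethine ylide as the electron-rich component and of the trifluoromethyl alkene as the component that would accept its electrons. As drawn, from left to right, this step is a 1,3-dipolar cycloaddition of an azomethine ylide to an alkene. Partner A is `[CH2-:8]/[N+:3](C)=[CH:7]\[C:2](C)=O`, which bears C2, N3, C7 and C8, and partner B is `[CH2:4]=[CH:6]C(F)(F)F`, which bears C4 and C6. In partner A, N3 carries a formal positive charge and a methyl group, C8 carries a formal negative charge, and a double bond joins N3 to C7. C7 bears the acetyl group, whereas C8 bears only hydrogens. In partner B, C4 is the terminal carbon of the alkene and C6 bears the trifluoromethyl group. C7-C6 and C8-C4 form, and C6-C4 and N3-C7 drop to single bonds. The drawn product contains a five-membered ring with one nitrogen, and this nitrogen is no longer formally charged.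

The forecaster reasoned that the acetyl group should stabilize the ylide and make C7 the less nucleophilic terminus. It reasoned that C8 should carry the larger share of the reactive charge. On the alkene, the forecaster expected the terminal carbon C4 to be the easier site of attack and C6 to be the harder one. Both effects should point the same way, with C8-C4 the shorter forming bond at the transition state and C7-C6 the longer one. The forecaster expected both forming bonds to be long, which would place the transition state on the early side of the path. The forecaster reasoned that a stabilized ylide and a moderately activated alkene should keep the electronic barrier in check. It reasoned that the loss of translational and rotational freedom in a bimolecular step should add a penalty in free energy.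

The transition state in question has an endo shape, with the acetyl carbonyl group s-cis to the N3-C7 double bond, and the path runs in one stage. The optimised saddle point has a C8-C4 distance of 2.26 Å at the transition state. The forecast of 2.22 Å for C8-C4 came out 0.04 Å too short, which counts as a hit. The second forming bond stands at a C7-C6 distance of 2.55 Å. The forecast of 2.52 Å for C7-C6 came out 0.03 Å too short, which counts as a hit. Side by side, C8-C4 at the transition state, 2.26 Å, is shorter than C7-C6, 2.55 Å. Once the ring is closed, the path ends with a C8-C4 distance of 1.54 Å at the product end of the path and a C7-C6 distance of 1.58 Å.

The electrons can be followed as well as the nuclei. The bond orders are of Wiberg's kind, in the IAO basis and the charges are IAO charges, at B3LYP-D3(BJ)/def2-SVP. On this measure the saddle point shows a C8-C4 bond order of 0.34 at the transition state and a C7-C6 bond order of 0.20. The remaining bonds of the reacting framework carry a C6-C4 bond order of 1.60, a C7-C2 bond order of 1.14 and a C8-N3 bond order of 1.36. In terms of progress, C8-C4 has made 32% of its change in bond order, and C7-C6 has made 19% of its change in bond order. The two forming bonds have made 26% of their change in bond order on average. The blind forecast that the transition state would be early holds: this is an early transition state. The partners also exchange charge: partner A has given up 0.14 e of charge at the transition state, and partner B has taken up 0.14 e of charge at the transition state.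

Energies come next. Unless something else is named, an energy here is a free energy (low modes after Grimme, 1 M) at ωB97X-D/def2-TZVP on geometries from B3LYP-D3(BJ)/def2-SVP in the gas phase, and a barrier is counted from the separated molecules. Bending each partner into its transition-state shape has a cost, and the electronic distortion energy of partner A at B3LYP-D3(BJ)/def2-SVP in the gas phase, 8.8 kcal/mol, is larger than that of partner B, 7.2 kcal/mol. Opposing that cost stands an electronic interaction energy of -21.7 kcal/mol between the two distorted partners at the transition state at B3LYP-D3(BJ)/def2-SVP in the gas phase. For the step as a whole, the calculation gives a -40.1 kcal/mol reaction energy in free energy (low modes after Grimme, 1 M) between the separate, relaxed molecules of the two sides at ωB97X-D/def2-TZVP//B3LYP-D3(BJ)/def2-SVP in the gas phase. The climb to the saddle point appears as a barrier in free energy (low modes after Grimme, 1 M) above the separated molecules at ωB97X-D/def2-TZVP//B3LYP-D3(BJ)/def2-SVP in the gas phase that comes to 15.0 kcal/mol. The blind forecast of 22.0 kcal/mol for the barrier in free energy (low modes after Grimme, 1 M) above the separated molecules at ωB97X-D/def2-TZVP//B3LYP-D3(BJ)/def2-SVP in the gas phase came out 7.0 kcal/mol too high.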